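The forecaster had the drawn structures of the two reactants and the product, the list of bonds that change, and the method. It had no number from the calculation. The reactants are `C[C:1](N)=[CH2:5]` and `C[NH:6][CH:4]=O`, and the product is `C[C:1](N)([CH:4]=O)[CH2:5][NH:6]C`. C1 carries a methyl group and an amino group and is doubly bonded to the methylene carbon C5. In the other reactant N6 carries a methyl group and a hydrogen and is bonded to the formyl carbon C4. Between the reactants and the product C4-C1 forms, N6-C5 forms and N6-C4 breaks. The reacting atoms C1, C5, N6 and C4 make up a ring of four atoms at the transition state.

The forecaster reasoned that all three bonds would be partly made or partly broken at one saddle point. It reasoned that the polarity of the two reactants should work against this addition. In the forecaster's view C5 and N6 were both the electron-rich ends, and it thought that C1 and C4 were both the electron-poor ends. The forecaster argued that the step would join like to like. It also thought that N6-C4 would carry double-bond character and would be costly to break. The forecaster concluded that the barrier should be very high for an addition.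

On the look of the transition state, the forecaster reasoned that the amide bond would have to give way before the new bonds could pay back. It expected both new bonds to be partly formed and guessed a central transition state. The forecaster assumed that the nitrogen would be reluctant to reach an electron-rich carbon, so it expected N6-C5 to be somewhat longer than C4-C1.

Now the geometry. The saddle point shows lengths of 1.96 Å for C4-C1 and 1.97 Å for N6-C5 and 1.55 Å for N6-C4 at the transition state. For what comes next, the charges are IAO charges and the bond orders are of Wiberg's kind, in the IAO basis, at B3LYP-D3(BJ)/def2-SVP on the data set's geometries. The calculation gives C4-C1 with a bond order of 0.44 at the transition state and N6-C5 with a bond order of 0.46. The amide bond appears as N6-C4 with a bond order of 0.82, and the former double bond as C1-C5 with a bond order of 1.26. On how far each has changed: C4-C1 has made 47% of its change in bond order, and N6-C5 has made 45% of its change in bond order. For the breaking bond, N6-C4 has made 35% of its change in bond order. By this measure the amide bond lags behind both new bonds, so the forecaster's expectation that it would give way first does not hold. Over all of them, the three forming and breaking bonds have made 42% of their change in bond order on average. The calculation also gives a synchronicity of 0.91 at the transition state. The charges on the two polar atoms of the amide come out as a charge of 0.27 e on C4 at the transition state and a charge of -0.30 e on N6. The two carbons of the former double bond show a charge of -0.12 e on C5 and a charge of 0.00 e on C1.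

The next question is how high the saddle point stands. Throughout, energies are given in electronic energy at B3LYP-D3/TZVP in the gas phase, unless something else is named, and a barrier is counted from the separate reactants, each as the data set optimised it on its own. The energies are the RGD1 data set's own, at B3LYP-D3/TZVP; the set assigned the saddle point to this reaction with a trained classifier and reports no path followed from it at a DFT level; bond orders and charges are ours, at B3LYP-D3(BJ)/def2-SVP on the data set's geometries. The calculation gives a barrier of 62.6 kcal/mol in electronic energy at B3LYP-D3/TZVP in the gas phase (above the separate reactants, each as the data set optimised it on its own). For the balance of the two sides it gives a reaction energy of 4.4 kcal/mol in electronic energy at B3LYP-D3/TZVP in the gas phase (between the molecules of the two sides, each as the data set optimised it on its own). The way back has a reverse barrier of 58.2 kcal/mol in electronic energy at B3LYP-D3/TZVP in the gas phase (above the product as the data set optimised it on its own).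

That leaves the four guesses. On the height: the blind forecast of 52.0 kcal/mol for the barrier in electronic energy at B3LYP-D3/TZVP in the gas phase (above the separate reactants, each as the data set optimised it on its own) came out 10.6 kcal/mol too low. On the carbon-carbon distance: the blind forecast of 2.05 Å for C4-C1 at the transition state came out 0.09 Å too long, which counts as a hit. On the nitrogen-carbon distance: the forecast of 2.10 Å for N6-C5 came out 0.13 Å too long, which counts as a hit. On where the saddle point lies: the blind forecast that the transition state would be central holds: the saddle point is central.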